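`C[SiH:5](C)[CH2:4]/[CH:8]=[CH:1]/c1ccncc1>>C[SiH:5](C)[C@H:1](c1ccncc1)[CH:8]=[CH2:4]`

`CC(C)C/[CH:1]=[CH:8]/[CH2:4][SiH:5](C)C>>CC(C)C[C@H:1]([CH:8]=[CH2:4])[SiH:5](C)C`

The two reactions drawn here belong to one class: read from left to right, each is a 1,3-silyl shift of an allylsilane.

One group is swapped between the two structures: the group on C1 is a pyridine ring in the 4-pyridyl member and an isobutyl chain in the isobutyl member. Everything else in the drawings is shared. Each reactant has an open-chain allyl unit with a dimethylsilyl group on the methylene carbon C4: Si5 carries two methyl groups and one hydrogen. C4 is joined to C8, and C8 is double-bonded to C1. In the 4-pyridyl member, C1 is bonded to the ring carbon opposite the ring nitrogen. In the isobutyl member, C1 is bonded to a methylene carbon, which leads on to a carbon bearing two methyl groups.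

In both reactions, Si5-C1 forms and Si5-C4 breaks, while C4-C8 rises to a double bond and C8-C1 drops to a single bond. C1 gains the bond to silicon, so the swapped group sits directly on a reacting atom. Each product has a vinyl unit, with C4 now its methylene end. C1 holds Si5, C8, the swapped group and one hydrogen, so it is a stereocentre, drawn as one enantiomer.

The numbers compared are electronic energies in the gas phase; the zero of both barriers is the reactant at its lowest located minimum; no lower barrier is named where the two lie within 1.0 kcal/mol; both levels use one set of geometries, optimised at B3LYP-D3(BJ)/def2-SVP.

At B3LYP-D3(BJ)/def2-SVP, the 4-pyridyl member has a barrier of 46.8 kcal/mol and the isobutyl member one of 51.3 kcal/mol: the two lie 4.5 kcal/mol apart, and the 4-pyridyl member has the lower barrier.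

The 4-pyridyl member's barrier stands at 46.5 kcal/mol and the isobutyl member's at 48.9 kcal/mol at ωB97M-V/def2-TZVP; between the two lies a gap of 2.4 kcal/mol, the 4-pyridyl member being the lower.

Set against B3LYP-D3(BJ)/def2-SVP, ωB97M-V/def2-TZVP moves the 4-pyridyl member's barrier by -0.3 kcal/mol and the isobutyl member's by -2.4 kcal/mol; the gap between the two, counted as the isobutyl member's barrier less the 4-pyridyl member's, changes from +4.5 kcal/mol to +2.4 kcal/mol, by 2.1 kcal/mol.

With 257 pairs of 198 reactions of this class counted, the median size of a barrier's move is 0.8 kcal/mol, that of a gap's move 0.5 kcal/mol; 1.5 kcal/mol or less is the move of eight gaps in ten; taken over the 166 pairs whose gap is called at B3LYP-D3(BJ)/def2-SVP: the same order at ωB97M-V/def2-TZVP in 142, the other order in none, too close to call in 24; this pair is one of those counted.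

Turning to a further pair of the class, the gap at B3LYP-D3(BJ)/def2-SVP stands for the gap at ωB97M-V/def2-TZVP, give or take 1.5 kcal/mol in eight cases of ten; the barriers themselves move somewhat further: 0.8 kcal/mol in the median against 0.5 kcal/mol, less than twice as far; these numbers leave aside how near either level comes to the truth.

The gap of this pair moves by 2.1 kcal/mol, which lies beyond the 1.5 kcal/mol that covers eight cases of ten; the pair's order holds: the 4-pyridyl member has the lower barrier at B3LYP-D3(BJ)/def2-SVP and at ωB97M-V/def2-TZVP.

How often such an estimate holds was counted on some computed cases of the class; for further cases it may hold less often.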